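The reactant `C/[N:8]=[C:5](\O)C[O:7][CH:9]=O` carries two functional ends joined by one methylene group. On one side stands C5, drawn with a double bond to N8, a hydroxyl group and the methylene carbon; N8 bears a methyl group. On the other side of the methylene sits O7, which is bonded to the formyl carbon C9. In the product `C[N:8]([CH:9]=O)[C@@:5]1(O)C[O:7]1` the formyl group stands on N8, and O7 is part of a three-membered ring made of C5, the methylene carbon and O7. Reading the two drawings against each other, C9-N8 forms, C5-O7 forms and C9-O7 breaks. The reacting atoms N8, C5, O7 and C9 make up a ring of four atoms at the transition state.

From the structures alone, the forecaster reasoned that N8 would act as the nucleophile toward the formyl carbon. It reasoned that an ester oxygen should leave only once addition to the carbonyl carbon has taken place, so that C9-N8 should change before C9-O7. The freed O7 was then expected to close onto C5. The forecaster thought that this closure should be the costly part of the event and should come at the end, which would place the transition state late. On the same reasoning the path was expected to run in two stages, addition and then cleavage with ring closure. For the barrier, the forecaster argued that a neutral nitrogen attacking an ester should meet a considerable climb, and that the small ring being made should add to it.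

Two conventions are needed for what follows: bond orders are Wiberg bond orders in the IAO basis, and energies are given in electronic energy at B3LYP-D3(BJ)/def2-SVP in the gas phase, unless something else is named, and a barrier is counted from the minimum at the reactant end of the path.

The place to look near the reactant end is the contact between N8 and the formyl carbon, set against the ester bond that C9 still has to O7. In the calculation, at 24% of the stretch of the path in which the bonds change the electronic energy at B3LYP-D3(BJ)/def2-SVP in the gas phase is 24.6 kcal/mol above the minimum at the reactant end of the path, with C9-N8 at 1.97 Å (bond order 0.29), C5-O7 at 2.28 Å (0.03), C9-O7 at 1.44 Å (0.87).

What remains to be asked is where the ring oxygen stands relative to C5 as the path goes on. On that sequence, along the path C9-N8 changes before C5-O7, and along the path C5-O7 lags behind C9-O7. The relation between the two bonds at C9 is a separate matter: the blind forecast that C9-N8 would change before C9-O7 along the path stays open: the calculation does not settle it. As for the division of the path, the forecast that the path would run in two stages does not hold: along the path the bonds change in one stage.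

Where does the highest point lie? The transition state comes at 66% of the stretch of the path in which the bonds change. The blind forecast that the transition state would be late holds: judged by how far the bond changes have come, the transition state is late.

The height of that point comes out as a barrier of 52.4 kcal/mol in electronic energy above the minimum at the reactant end of the path at B3LYP-D3(BJ)/def2-SVP in the gas phase. A single-point evaluation on the same geometries yields a barrier of 53.2 kcal/mol in electronic energy above the minimum at the reactant end of the path at ωB97M-V/def2-TZVP//B3LYP-D3(BJ)/def2-SVP in the gas phase. Regarding the size of the climb, the blind forecast of 45.0 kcal/mol for the barrier in electronic energy above the minimum at the reactant end of the path at B3LYP-D3(BJ)/def2-SVP in the gas phase came out 7.4 kcal/mol too low.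

What is left to look at is the product end of the stretch, with the oxygen ring and the formyl group on nitrogen. There, at 100% of the stretch of the path in which the bonds change the electronic energy at B3LYP-D3(BJ)/def2-SVP in the gas phase is 32.2 kcal/mol above the minimum at the reactant end of the path, with C9-N8 at 1.41 Å (bond order 1.06), C5-O7 at 1.42 Å (0.88), C9-O7 at 2.62 Å (0.02).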